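Which bonds have to be made and which broken, atom by atom, when the two molecules of `Cl[C:6]#[N+:2][N-:5]c1ccccc1.FC(F)(F)[C:7]#[N:4]>>FC(F)(F)[c:7]1[n:5](-c2ccccc2)[n:2][c:6](Cl)[n:4]1` become one?

The step drawn here, read from left to right, is a 1,3-dipolar cycloaddition of a nitrile imine to a cyano group.

The bonds to be made are two, C6-N4 and N5-C7. No pair of atoms bonded on the reactant side stands apart on the product side: what goes is bond multiplicity, and neither partner sheds an atom. On the reactant side stands the nitrile imine `Cl[C:6]#[N+:2][N-:5]c1ccccc1`, a chain of C6, N2 and N5 with a formal plus charge on N2 and a formal minus charge on N5. Chlorine sits on C6, and a phenyl ring sits on N5. Its partner `[N:4]#[C:7]C(F)(F)F` holds the cyano group, with C7 triple-bonded to N4, and C7 carries the trifluoromethyl group. On the product side stands one neutral molecule, `FC(F)(F)[c:7]1[n:4][c:6](Cl)[n:2][n:5]1-c1ccccc1`. Its ring has five atoms, three nitrogens and two carbons. The new bond C6-N4 joins the chlorine-bearing carbon to the nitrogen of the cyano group. The new bond N5-C7 joins the phenyl-bearing nitrogen to the carbon that bears the trifluoromethyl group. C6-N2 and N4-C7 are both drawn triple on the reactant side, and in a Kekulé drawing of the ring each of them is a double bond. The formal charges on N2 and N5 are gone from the product as drawn.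

The class is one in which two molecules become one; each reaction energy is the difference between the separate, relaxed molecules of the two sides: what the product side has, less what the reactant side has; the geometries, the harmonic frequencies and the energies all come from one level, B3LYP-D3(BJ)/def2-SVP in the gas phase; 298.15 K, every species an ideal gas at 1 atm. This step has an electronic reaction energy of -90.3 kcal/mol; in free energy it stands at -71.7 kcal/mol: a correction of +18.6 kcal/mol. The entropy term alone comes to +15.0 kcal/mol: the product is one molecule where two moved and turned freely, and that motion is now vibration; beside the entropy term stands +3.6 kcal/mol of zero-point energy and thermal enthalpy. Taking every class together, over 22,021 computed steps in which two molecules become one, none larger than 28 non-hydrogen atoms, the corrections centre on a median of +18.1 kcal/mol, with four in five between +16.1 kcal/mol and +19.7 kcal/mol; a step of an unknown class can go by this: add 18.1 kcal/mol to its electronic reaction energy, give or take 2.0 kcal/mol. That count is mostly of cycloadditions, though, and a whole class of any kind can lie outside its margin, often at about 15 kcal/mol. +19.5 kcal/mol is the median correction of 63 counted steps of this one class; four in five of them lie from +18.5 kcal/mol to +20.3 kcal/mol; this step's own correction lies inside that range. For a further step of the class: add 19.5 kcal/mol to its electronic reaction energy to obtain the one in free energy; margin 1.0 kcal/mol, that range's farthest reach from its median; it is the correction's spread that the margin measures: how accurate the reaction energy is at this level is another matter. For this step the count of molecules alone leads to -72.2 kcal/mol, the calculation to -71.7 kcal/mol: a gap of 0.5 kcal/mol, inside the count's margin of 2.0 kcal/mol. The class's rule yields -90.3 kcal/mol plus 19.5 kcal/mol, that is -70.8 kcal/mol, and leaves 0.9 kcal/mol to the computed -71.7 kcal/mol: inside the class's margin of 1.0 kcal/mol; here the coarser rule comes nearer.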